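In the five-membered ring of `COC[C:5]1=[C:4](Cl)[C:6](=O)[C:9](=[O:8])[N:3]1C`, N3 carries a methyl group, C5 carries a methoxymethyl group and C4 carries a chlorine atom, while C6 and C9 are neighbouring carbonyl carbons, and C9 is also bonded to N3. The step as drawn is `COC[C:5]1=[C:4](Cl)[C:6](=O)[C:9](=[O:8])[N:3]1C>>COC/[C:5]([C:4](Cl)=[C:6]=O)=[N:3]\C.[C-:9]#[O+:8]`. As drawn, from left to right, this step is a loss of carbon monoxide from a pyrrole-2,3-dione to an imidoylketene. Both N3-C9 and C9-C6 break, so the ring opens and C9 leaves with O8 as `[C-]#[O+]`. In the open chain `C/[N:3]=[C:5](\COC)[C:4](Cl)=[C:6]=O`, N3-C5 rises to a double bond, C4-C5 drops to a single bond and C6-C4 rises to a double bond, which leaves the chlorine atom on the terminal carbon of the ketene unit.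

The forecaster reasoned that relief of the repulsion between the two neighbouring carbonyl groups would pay for part of breaking two sigma bonds. A strong carbon-oxygen triple bond and two new pi bonds would replace those bonds, and the forecaster judged that the reaction would still run uphill in electronic energy. The lone pair on N3 should help to push out the departing carbon. In the forecaster's view the barrier would still stand above that reaction energy.

Unless something else is named, barriers are counted from the reactant at its lowest located minimum and given in electronic energy, in the gas phase, at ωB97M-V/def2-TZVP//B3LYP-D3(BJ)/def2-SVP. The calculation places the saddle point at a barrier of 49.2 kcal/mol above the reactant at its lowest located minimum, in electronic energy at ωB97M-V/def2-TZVP//B3LYP-D3(BJ)/def2-SVP in the gas phase. The blind forecast of 40.0 kcal/mol for the barrier in electronic energy above the reactant at its lowest located minimum at ωB97M-V/def2-TZVP//B3LYP-D3(BJ)/def2-SVP in the gas phase came out 9.2 kcal/mol too low.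

Zero-point energy is the vibrational energy that a molecule keeps even at absolute zero. Including it gives a barrier of 45.7 kcal/mol above the reactant at its lowest located minimum, in electronic energy with zero-point energy at ωB97M-V/def2-TZVP//B3LYP-D3(BJ)/def2-SVP in the gas phase. Enthalpy comes next, with a barrier of 46.5 kcal/mol above the reactant at its lowest located minimum, in enthalpy at ωB97M-V/def2-TZVP//B3LYP-D3(BJ)/def2-SVP in the gas phase. The harmonic treatment of free energy yields a barrier of 44.1 kcal/mol above the reactant at its lowest located minimum, in free energy (harmonic, 1 atm) at ωB97M-V/def2-TZVP//B3LYP-D3(BJ)/def2-SVP in the gas phase. Its other standard state yields a barrier of 44.1 kcal/mol above the reactant at its lowest located minimum, in free energy (harmonic, 1 M) at ωB97M-V/def2-TZVP//B3LYP-D3(BJ)/def2-SVP in the gas phase. The treatment of low modes brings a barrier of 44.7 kcal/mol above the reactant at its lowest located minimum, in free energy (low modes after Grimme, 1 atm) at ωB97M-V/def2-TZVP//B3LYP-D3(BJ)/def2-SVP in the gas phase. At the other standard state it brings a barrier of 44.7 kcal/mol above the reactant at its lowest located minimum, in free energy (low modes after Grimme, 1 M) at ωB97M-V/def2-TZVP//B3LYP-D3(BJ)/def2-SVP in the gas phase.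

The functional and basis set are the next thing to vary. Keeping the structures of the saddle point and of the minima on both sides as B3LYP-D3(BJ)/def2-SVP gave them, the barrier in electronic energy above the reactant at its lowest located minimum in the gas phase is 51.8 kcal/mol at B3LYP-D3(BJ)/def2-SVP, 47.0 kcal/mol at B3LYP-D3(BJ)/def2-TZVP, 53.5 kcal/mol at ωB97X-D/6-311+G(d,p) and 49.2 kcal/mol at ωB97M-V/def2-TZVP. Measured against the level of the geometries, going from B3LYP-D3(BJ)/def2-SVP to B3LYP-D3(BJ)/def2-TZVP//B3LYP-D3(BJ)/def2-SVP, in electronic energy in the gas phase, lowers the barrier, counted from the reactant at its lowest located minimum, by 4.8 kcal/mol. On the same comparison, going from B3LYP-D3(BJ)/def2-SVP to ωB97X-D/6-311+G(d,p)//B3LYP-D3(BJ)/def2-SVP, in electronic energy in the gas phase, raises the barrier, counted from the reactant at its lowest located minimum, by 1.7 kcal/mol.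

Continuum solvent comes at the end of the list: the barrier, counted from the reactant at its lowest located minimum, rises by 5.3 kcal/mol on the way from the gas phase into a conductor-like polarizable continuum model of acetonitrile, at B3LYP-D3(BJ)/def2-SVP, in electronic energy, and the barrier, counted from the reactant at its lowest located minimum, rises by 7.1 kcal/mol on the way from the gas phase into the SMD (solvation model based on density) continuum model of acetonitrile, at B3LYP-D3(BJ)/def2-SVP, in electronic energy. With the second solvent, the barrier, counted from the reactant at its lowest located minimum, rises by 2.8 kcal/mol on the way from the gas phase into a conductor-like polarizable continuum model of toluene, at B3LYP-D3(BJ)/def2-SVP, in electronic energy, and the barrier, counted from the reactant at its lowest located minimum, rises by 4.6 kcal/mol on the way from the gas phase into the SMD (solvation model based on density) continuum model of toluene, at B3LYP-D3(BJ)/def2-SVP, in electronic energy.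

The path ends at the ketene and carbon monoxide. The calculation finds a reaction energy of 36.3 kcal/mol between the minima at the two ends of the path, in electronic energy at ωB97M-V/def2-TZVP//B3LYP-D3(BJ)/def2-SVP in the gas phase. The separated products show a reaction energy of 36.4 kcal/mol between the separate, relaxed molecules of the two sides, in electronic energy at ωB97M-V/def2-TZVP//B3LYP-D3(BJ)/def2-SVP in the gas phase. The geometry level has a reaction energy of 44.4 kcal/mol between the minima at the two ends of the path, in electronic energy at B3LYP-D3(BJ)/def2-SVP in the gas phase. The blind forecast of 15.0 kcal/mol for the reaction energy in electronic energy between the separate, relaxed molecules of the two sides at ωB97M-V/def2-TZVP//B3LYP-D3(BJ)/def2-SVP in the gas phase came out 21.4 kcal/mol too low.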